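I begin with what the forecaster could see. It had the two drawn structures, the list of bonds that change, and the questions asked. It had no number from any calculation.

I read the structures for myself. The reactant is `[H]/N=[C:8](\C)[N:4](N)/[C:6](C)=[N:2]/[H]`. The product is `[H]/N=[C:8](\C)[NH:2]/[C:6](C)=[N:4]\N`. In the reactant C8 hangs on N4. In the product C8 hangs on N2. So N4-C8 breaks and C8-N2 forms. N4-C6 rises to a double bond. C6-N2 drops to a single bond. The reacting atoms are C8, N4, C6 and N2, and they make a ring of four atoms at the transition state.

Now the reasoning of the forecaster, kept short. The forecaster pictured C8 as partly bound to both nitrogens at once. It reasoned that the lone pair on N2 could reach C8 while the old bond to N4 stretched. The forecaster thought that the electrons of the breaking bond would be taken up in the new double bond at N4. It expected the amino group on N4 to help that nitrogen. The forecaster judged that bridging two nitrogens in so small a ring should still cost energy, and it guessed its barrier from that balance. It reasoned that both sides should be alike in stability. The forecaster concluded that the transition state would be central, with both changing bonds to C8 expected at one and the same stretched length.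

Next I want the saddle point itself. I ask about the geometry, where the calculation gives 1.66 Å for C8-N2 and 1.78 Å for N4-C8 at the transition state. For the bonding I need a convention: charges are IAO charges and bond orders are Wiberg bond orders in the IAO basis, at B3LYP-D3(BJ)/def2-SVP on the data set's geometries. On how far each bond has come: C8-N2 has made 56% of its change in bond order at the transition state, and N4-C8 has made 53% of its change in bond order. The calculation also gives a synchronicity of 0.97 at the transition state.

Now I need energies, and the convention comes before them: unless something else is named, an energy here is an electronic energy at B3LYP-D3/TZVP in the gas phase, and a barrier is counted from the reactant as the data set optimised it on its own. The energies are the RGD1 data set's own, at B3LYP-D3/TZVP; the set assigned the saddle point to this reaction with a trained classifier and reports no path followed from it at a DFT level; bond orders and charges are ours, at B3LYP-D3(BJ)/def2-SVP on the data set's geometries. The climb comes out of the calculation as a 40.6 kcal/mol barrier in electronic energy at B3LYP-D3/TZVP in the gas phase (above the reactant as the data set optimised it on its own). Across the step the calculation gives a reaction energy of -8.8 kcal/mol in electronic energy at B3LYP-D3/TZVP in the gas phase (between the molecules of the two sides, each as the data set optimised it on its own). At this level the calculation puts the product below the reactant, whereas the guess was that both sides would be alike in stability. For the way back it gives a 49.4 kcal/mol reverse barrier in electronic energy at B3LYP-D3/TZVP in the gas phase (above the product as the data set optimised it on its own).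

I go through the guesses one by one. On the height of the climb: the blind forecast of 31.0 kcal/mol for the barrier in electronic energy at B3LYP-D3/TZVP in the gas phase (above the reactant as the data set optimised it on its own) came out 9.6 kcal/mol too low. On the forming bond: the blind forecast of 1.95 Å for C8-N2 at the transition state came out 0.29 Å too long. On the breaking bond: the forecast of 1.95 Å for N4-C8 came out 0.17 Å too long. On where the saddle point stands between the two sides: the blind forecast that the transition state would be central holds: the saddle point is central.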